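`C[C:9]#[CH:4].c1cc([S:1][OH:2])ccn1`

The bonds to be made and broken, C4-H2, C9-S1 and O2-H2, are read from the reaction `C[C:9]#[CH:4].c1cc([S:1][OH:2])ccn1>>C[C:9](=[CH2:4])[S@:1](c1ccncc1)=[O:2]`. The step drawn here, read from left to right, is a syn addition of a sulfenic acid to an alkyne over five centres, giving the vinyl sulfoxide. One partner is propyne, a terminal alkyne in which C4 carries one hydrogen and C9 carries a methyl group. The other is a sulfenic acid on a pyridine ring: S1 stands on the ring carbon para to the ring nitrogen and holds the hydroxyl oxygen O2, which carries H2. H2 passes from O2 to C4: O2-H2 breaks and the new C4-H2 bond forms. The new C9-S1 bond joins the sulfur to the methyl-bearing alkyne carbon. C4 becomes a methylene end with two hydrogens, and C9 bears the methyl group, S1 and the double bond to C4. C4-C9 is drawn triple in propyne and double in the product. The sulfur-oxygen bond, drawn single in the acid, is drawn double in the sulfoxide, where S1 carries the pyridine ring, C9 and O2 and is a stereocentre. No structure was relaxed in a solvent model: each such model acts on the gas-phase geometries as they are; each barrier stands above the separated molecules; the barriers told here are electronic energies, all at B3LYP-D3(BJ)/def2-SVP. The barrier of this step is 7.8 kcal/mol in the gas phase, 11.1 kcal/mol in a conductor-like polarizable continuum model of acetonitrile: the change of medium shifts the barrier by +3.3 kcal/mol. With 338 steps of this class counted, the shift of the barrier has +3.0 kcal/mol as its median and +2.3 kcal/mol to +3.7 kcal/mol as the span of eight in ten; this step is one of the counted; it lies within that span. For a further step that belongs to this class, the class's rule gives that step's barrier in the conductor-like model of acetonitrile as the one in the gas phase plus 3.0 kcal/mol, in most cases within 0.7 kcal/mol (so far does the span reach from its median); no error of a continuum model is in that margin, only the spread of the shift. For the step at hand, 7.8 kcal/mol plus 3.0 kcal/mol gives 10.8 kcal/mol; in the conductor-like model of acetonitrile the calculation finds 11.1 kcal/mol; the two lie 0.3 kcal/mol apart, inside the margin; without the 3.0 kcal/mol of the rule the gap is 3.3 kcal/mol.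

How often such an estimate holds was counted on some computed cases of the class; for further cases it may hold less often.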